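Start with the reaction as drawn: `Clc1ccccc1[N:8]=[N+:5]=[N-:4].FC(F)(F)OC[C:6]#[CH:2]>>FC(F)(F)OC[c:6]1[n:4][n:5][n:8](-c2ccccc2Cl)[cH:2]1`. What can you read off the structures? N8 of the azide carries a chlorophenyl ring, C2 of the alkyne carries its hydrogen, and C6 carries a methylene. Two bonds form, N8-C2 and N4-C6.

So what has been changed? Only the group on that methylene. The trifluoromethoxy member uses the alkyne `[CH:2]#[C:6]COC(F)(F)F`, and the difluoromethyl member uses `[CH:2]#[C:6]CC(F)F`. You can see that the varied group sits one atom away from C6, on an atom that gains no bond.

What would you guess from the structures alone? The forecaster reasoned that the methylene would insulate both groups from the alkyne and leave each a weak inductive pull. It reasoned that a stronger pull on C6 should trim the barrier slightly. The forecaster judged the trifluoromethoxy group to be the stronger acceptor. The forecaster concluded that the trifluoromethoxy member would have a marginally lower barrier, but that the two barriers would lie close enough to count as the same.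

Now for the calculation: the setting, unless another is named: electronic energy, ωB97M-V/def2-TZVP//B3LYP-D3(BJ)/def2-SVP, the gas phase, with a barrier measured from the separated molecules. As to the two barriers, the blind forecast that the two barriers would come out about the same does not hold: the barrier in electronic energy above the separated molecules at ωB97M-V/def2-TZVP//B3LYP-D3(BJ)/def2-SVP in the gas phase for the trifluoromethoxy member, 15.8 kcal/mol, is lower than that for the difluoromethyl member, 17.7 kcal/mol. The blind forecast of 0.4 kcal/mol for the gap between the two barriers in electronic energy above the separated molecules at ωB97M-V/def2-TZVP//B3LYP-D3(BJ)/def2-SVP in the gas phase came out 1.5 kcal/mol too small. Going from the trifluoromethoxy member to the difluoromethyl member, the barrier in electronic energy above the separated molecules at ωB97M-V/def2-TZVP//B3LYP-D3(BJ)/def2-SVP in the gas phase of the difluoromethyl member lies 1.9 kcal/mol above that of the trifluoromethoxy member.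

What do the two transition states look like? Bond orders are Wiberg bond orders in the IAO basis and charges are IAO charges, at B3LYP-D3(BJ)/def2-SVP. You should take the bond at C6 and its partner as a pair, one member at a time. N8-C2 at the transition state of the trifluoromethoxy member, 2.16 Å, and N4-C6, 2.18 Å, are about the same, and N8-C2 and N4-C6 are about equally far along at the transition state of the trifluoromethoxy member. Turn to the difluoromethyl member: N8-C2 at the transition state of the difluoromethyl member, 2.18 Å, and N4-C6, 2.16 Å, are about the same, and N4-C6 and N8-C2 are about equally far along at the transition state of the difluoromethyl member. Across the pair, the two members are about the same in the N8-C2 distance, the N4-C6 distance, the charge on N8, the charge on N4 and the charge on C2, all at the transition state. The transition state is early in both members.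

What sits on C6, the atom bonded to the methylene? The calculation has -0.06 e on C6 at the transition state of the trifluoromethoxy member, beside -0.04 e on C6 at the transition state of the difluoromethyl member.

And where does the step end? The reaction energy in electronic energy between the separate, relaxed molecules of the two sides at ωB97M-V/def2-TZVP//B3LYP-D3(BJ)/def2-SVP in the gas phase for the difluoromethyl member, -75.0 kcal/mol, is higher than that for the trifluoromethoxy member, -76.2 kcal/mol.

Finally, compare the pair again: the barrier in electronic energy above the separated molecules at B3LYP-D3(BJ)/def2-SVP in the gas phase for the difluoromethyl member, 12.5 kcal/mol, is higher than that for the trifluoromethoxy member, 10.9 kcal/mol.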